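`O=[CH:10][C:12]#[C:1]CO>>O=[C:10]=[C:12]=[CH:1]CO` is the first reaction and `C/[CH:11]=[C:7](\N)[C:9](=O)[C:8](N)=O>>C[C@H:11]1[C:9](=O)[C@:7]1(N)[C:8](N)=O` is the second. I read both the way I read any proposed rearrangement: see what stands on the left, see what stands on the right, and mark every atom that has changed its neighbours. Neither drawing has a reagent, a catalyst or a second substrate, and the atoms on the two sides of each arrow count up the same.

Start with the first reaction. The molecule going in is `O=[CH:10][C:12]#[C:1]CO`: four carbons in a row, an aldehyde at one end, a primary alcohol at the other and a carbon-carbon triple bond in the middle. C10 is the aldehyde carbon and it carries H10. C12 is the alkyne carbon joined to it, and C1 is the other alkyne carbon, the one that holds the hydroxymethyl group. Now watch the hydrogen. C10-H10 breaks and C1-H10 forms, and H10 ends up two carbons along the chain, with C12 lying between its old home and its new one. In the same step C12-C10 rises to a double bond and C1-C12 drops from a triple to a double bond. What comes out is `O=[C:10]=[C:12]=[CH:1]CO`. The aldehyde is gone, the triple bond is gone, and in their place stands an unbroken run of three double bonds, from the oxygen to C10, from C10 to C12 and from C12 to C1. The oxygen on C10 stays where it was, and the hydroxymethyl group comes through untouched. One bond forms, one breaks and two change their order. At the saddle point the reacting atoms H10, C10, C12 and C1 form a ring of four atoms. Each barrier is counted from the minimum at the reactant end of the path; all stand at ωB97M-V/def2-TZVP on geometries from B3LYP-D3(BJ)/def2-SVP in the gas phase. Zero-point and thermal terms come from a frequency calculation at B3LYP-D3(BJ)/def2-SVP, at 298.15 K. The barrier of the first reaction, kind by kind, in kcal/mol: 76.0 (electronic energy), 72.8 (with zero-point energy), 72.4 (enthalpy), 73.5 (free energy, harmonic, 1 atm), 73.2 (free energy, low modes after Grimme, 1 M).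

The second reaction begins with `C/[CH:11]=[C:7](\N)[C:9](=O)[C:8](N)=O`. Its centre is a carbon-carbon double bond between C7 and C11. C11 carries a methyl group and one hydrogen. C7 carries an amino group and the ketone carbon C9, and an amino group on a double bond makes this part of the molecule an enamine. C9 is joined in turn to C8, the carbonyl carbon of a primary amide, and the ketone and amide carbonyls therefore stand directly bonded to each other. Four bonds of the skeleton change here. C9-C8 breaks, and the amide group leaves the ketone carbon. C8-C7 forms, and the amide group is now on the neighbouring carbon. C9-C11 forms and closes a ring, and C7-C11 drops to a single bond. The product is `C[C@H:11]1[C:9](=O)[C@:7]1(N)[C:8](N)=O`, with C7, C9 and C11 making a three-membered ring and the ketone oxygen still on C9. C7 now bears the amino group and the amide group, C11 bears the methyl group and its hydrogen, and the product drawing marks both carbons as stereocentres. Two bonds form, one breaks and one changes its order. At the saddle point the reacting atoms C7, C8, C9 and C11 form a ring of four atoms. For the second reaction, in kcal/mol: 73.2 in electronic energy, 71.5 with zero-point energy, 71.3 as an enthalpy, 72.2 as a free energy (harmonic, 1 atm), 71.8 as a free energy (low modes after Grimme, 1 M).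

Back to the arrow in each drawing: one molecule stands on its left and one on its right. Moving the standard state from 1 atm to 1 M leaves both free-energy barriers as they are: in each reaction one species goes in and one saddle point comes out. The low modes' treatment after Grimme moves the first reaction's barrier by -0.3 and the second's by -0.4 kcal/mol in the last step, apart from the standard state.

Now lay the two drawings next to each other. Both start from an open chain with a carbonyl group joined to a carbon-carbon multiple bond, a triple bond in the first reaction and a double bond in the second. In both, four bonds change. They part ways in what moves: the first reaction shifts a hydrogen and keeps its chain of carbons in the same order, while the second shifts a whole amide group from one carbon to its neighbour and builds a ring. The first product has no ring at all; the second has a three-membered one. The first chain holds six heavy atoms, all carbon and oxygen, and the second holds nine, two of them nitrogen. With the hydroxy aldehyde and the amino ketoamide side by side, in the first reaction a hydrogen is among the atoms whose bonds form or break, in the second reaction none is; both start from one molecule and end as one; the two are paired because their electronic barriers lie within 5.0 kcal/mol, their heavy atoms within three, they share no molecule and are not of one class. The first reaction's barrier is the higher in both: by 2.8 kcal/mol in electronic energy and by 1.4 kcal/mol in free energy (low modes after Grimme, 1 M), a gap narrower by 1.4 kcal/mol. Step by step, the first reaction's barrier less the second's changes by -1.5 with zero-point energy, by -0.2 on the way to enthalpy, by +0.2 on the way to free energy and by +0.1 kcal/mol in the last step: together -1.4 kcal/mol, from +2.8 kcal/mol in electronic energy to +1.4 kcal/mol in free energy (low modes after Grimme, 1 M); a plus raises the first reaction's barrier against the second's. Of the four steps zero-point energy moves the gap most; that step leads in 74 of every 100 pairs of this kind (a hydrogen at the changing bonds in one reaction alone; both from one molecule to one) drawn as this one is, computed alike, in which one step leads at all. With zero-point energy the first reaction's barrier changes by -3.2 and the second reaction's by -1.7 kcal/mol: the lower step, by 1.5 kcal/mol, is the first reaction's.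

C10-H10 is the bond from the aldehyde carbon to its hydrogen, at the end of the chain that carries the carbonyl oxygen. Above 2,500 cm-1 the first reaction has four modes in the reactant and three at the saddle point, the second eight and eight; in both the first count equals the number of bonds to hydrogen atoms; in the first reaction one bond to hydrogen breaks, C10-H10, and one such mode is missing at the saddle point; in the second reaction none breaks and none is missing.

The hydrogens of the first reaction sit on the aldehyde carbon, the methylene carbon and the hydroxyl oxygen; those of the second sit on the methyl group, on the alkene carbon next to it and on the two nitrogens. In the calculation, of the two zero-point steps the modes above 2,500 cm-1 give -4.2 in the first reaction and -0.5 kcal/mol in the second, 3.7 kcal/mol apart, the lower in the first reaction; all other modes together give +1.0 in the first and -1.2 kcal/mol in the second.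

Every hydrogen of the second reaction stays on its own atom from one drawing to the other, and one hydrogen of the first reaction changes carbons. For these two rearrangements, the zero-point step is the lower where a hydrogen is among the atoms whose bonds form or break, as in 79 of 100 pairs of this kind; here every pair of the kind is counted, whichever step leads, and only the two zero-point steps are compared. The modes above 2,500 cm-1 are the stretches of the bonds to hydrogen; in the first reaction the hydrogen whose bond breaks has no such stretch at the saddle point, and that stretch's zero-point energy comes off the barrier; all other modes together take back 2.2 kcal/mol of the 3.7 kcal/mol that the modes above 2,500 cm-1 put between the two zero-point steps.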